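The question is which bonds change in this step, how far and which way its barrier is corrected, and what margin a further step of its class calls for. In `C/[C:9](=C/N)[C:4](C)(N)[C-:1]=[NH2+:2]>>C[C:9](=C/N)/[C:1]([NH2:2])=[C:4](\C)N`, C4 carries a methyl group and an amino group, and its neighbour C9 carries a methyl group and a double bond to a carbon that bears an amino group. A carbon-carbon bond forms, a carbon-carbon bond breaks, a carbon-carbon single bond becomes a double bond and a carbon-nitrogen double bond becomes a single bond: this pattern the step shares with the other members of its class, steps that start from one molecule, all from a public data set, all recomputed at one level. In the steps of one class the same bonds change and the same ones share an atom; the members have at most 9 non-hydrogen atoms. The reactant has no ring. C4 is a saturated carbon with four non-hydrogen neighbours: its methyl group, its amino group, C9 and C1. C1 has two neighbours, C4 and N2, bears no hydrogen and carries the formal negative charge. N2 bears two hydrogens and carries the formal positive charge, and a double bond joins it to C1. In the step C4-C9 breaks and the new bond C1-C9 forms. C1-N2 drops to a single bond and C1-C4 rises to a double bond. At the saddle point C1, C4 and C9 form a three-membered ring, and N2 lies outside it. The product is a neutral diene, in which C1 bears C9, the amino group of N2 and the new double bond to C4. The two barriers told here count from the minimum at the reactant end of the path; in this class one molecule passes through the saddle point; all at B3LYP-D3(BJ)/def2-SVP in the gas phase, the geometries and harmonic frequencies too. The zero-point energy is the vibrational energy left at absolute zero; the saddle point's share less the starting point's is added to the electronic barrier. For this step the calculation gives 21.5 kcal/mol in electronic energy and 19.6 kcal/mol with zero-point energy: its correction is -1.9 kcal/mol. 114 of this class's steps give a median correction of -1.7 kcal/mol; their middle four fifths span -2.2 kcal/mol to -1.3 kcal/mol; the step told here lies inside that range. Taking 1.7 kcal/mol off the electronic barrier of each of these steps gave the one with zero-point energy to within 0.5 kcal/mol in at least four cases in five: the margin to keep. The rule's answer for this step is 19.8 kcal/mol, the calculated barrier 19.6 kcal/mol; they part by 0.2 kcal/mol: inside the margin.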